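In `[H]/N=[CH:7]/[C:6](N)(C(C)C)[OH:4]` the carbon C6 bears four different neighbours: an amino group, an isopropyl group, the hydroxyl oxygen O4 with its hydrogen H4, and the imine carbon C7. The second reactant, `[O:2]=[NH:3]`, consists of O2 doubly bonded to N3, which carries one hydrogen. Setting the reactants beside the products `CC(C)[C:6](N)=[O:4]` and `[H]/N=[CH:7]/[O:2][NH2:3]` shows what has to change. N3-H4 forms and C7-O2 forms. O4-H4 breaks and C6-C7 breaks. C6-O4 rises to a double bond, that of an amide, and N3-O2 drops to a single bond. The six reacting atoms H4, O4, C6, C7, O2 and N3 make up a ring of six atoms at the transition state.

From the structures alone, the forecaster reasoned that the amino group on C6 would support the developing carbonyl group and so help the fragmentation. It thought that handing the imine carbon from a carbon partner to an oxygen partner would be awkward and costly. The forecaster judged the nitrogen-oxygen double bond to be weak and reactive, which should take something off the barrier. Hydrogen exchange between heteroatoms was expected to be easy. The forecaster argued that the release of C7 would need an alkoxide-like push from O4, so the hydrogen should be largely handed over at the saddle point. The new carbon-oxygen bond was expected to be long there, and O4-H4 was expected to be further along than C7-O2.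

The energies are electronic energies at B3LYP-D3/TZVP in the gas phase, each side as the set optimised it, each molecule on its own: the energies and the saddle point come from the RGD1 data set, which assigned the saddle point to this reaction with a trained classifier and reports no path followed from it at a DFT level. Ours are the bond orders (Wiberg, IAO basis) and the IAO charges, at B3LYP-D3(BJ)/def2-SVP on the set's geometries.

The optimised saddle point has 1.49 Å for N3-H4 and 1.95 Å for C7-O2 and 1.05 Å for O4-H4 and 2.08 Å for C6-C7 at the transition state. For the hydroxyl bond, the forecast of 1.30 Å for O4-H4 was 0.25 Å too long. The forecast of 1.90 Å for C7-O2 was 0.05 Å too short, which counts as a hit. How far has each of these two bonds come in bond order? Here O4-H4 stands at 29% of its change in bond order, and C7-O2 stands at 35% of its change in bond order. Between this pair, the blind forecast that O4-H4 would be further along than C7-O2 at the transition state has the numbers leaning against it: they put C7-O2 ahead, though not by enough on every measure for a firm call. The carbon-carbon bond stands apart: C6-C7 stands at 56% of its change in bond order at the transition state, and C6-C7 is further along than O4-H4 at the transition state. Over the whole ring, the four forming and breaking bonds have made 38% of their change in bond order on average at the transition state.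

How high does this saddle point lie? The calculation finds a 38.6 kcal/mol barrier above the separate reactants. On that height, the blind forecast of 35.0 kcal/mol for the barrier was 3.6 kcal/mol too low. The two sides compare through a -39.4 kcal/mol reaction energy. The way back meets a reverse barrier above the separate products that comes to 78.0 kcal/mol.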